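The reaction as drawn is `c1cc(Cc2cc(=O)n3c(n2)cc[cH:8][c:2]3[O-:4])cc(c1OC)OC.C=C[CH2:5][Br:1]>>C(c1cc(OC)c(OC)cc1)c1cc(n2c(cc[cH:8][c:2]2[O:4][CH2:5]C=C)n1)=O.[Br-:1]`. In the substrate, O4 carries the formal negative charge and sits on the ring carbon C2. One neighbour of C2 is C8, a ring carbon bearing one hydrogen, and the other is the ring nitrogen shared by the two fused rings, which also bears the ring carbonyl group. The dimethoxybenzyl group stands on the other ring of the fused pair. In the allyl bromide, C5 is a methylene carbon that carries Br1 and the vinyl group. Comparing the two sides of the equation, O4-C5 forms and C5-Br1 breaks. In kind, the step is a displacement of halide from an alkyl halide by an aryloxide.

How high is the barrier of this step, and can one number say it? To which kind of energy does a given number belong, and from which zero is it counted? For the numbers below, gas-phase electronic energy is meant, counted from the isolated molecules, unless said otherwise. The neural network potential OrbMol v2 supplied both geometries and energies. On this convention, the step has a 9.0 kcal/mol barrier in electronic energy above the isolated molecules. The path began from one starting conformer.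

The kind of energy comes next. The treatment of low modes after Grimme gives each vibration an entropy between that of a harmonic oscillator and that of a free rotor, the softer vibration lying closer to the rotor, while zero-point energy and enthalpy stay harmonic. With this treatment the same saddle point carries a 22.8 kcal/mol barrier in free energy (1 atm, 298 K, Grimme's treatment of low modes) above the isolated molecules. Put as a shift, the barrier from the separated molecules grows by 13.8 kcal/mol as free energy takes the place of electronic energy.

The zero is the remaining question, and the reactant side offers a second one. In electronic energy, the same saddle point stands at a 20.9 kcal/mol barrier in electronic energy above the complex of both partners. Put as a gap between the two zeros, counting from the two partners' complex instead of the separated molecules adds 11.9 kcal/mol to the electronic barrier. In free energy, this second zero gives a 22.1 kcal/mol barrier in free energy above the partners' complex. The potential was trained to match ωB97M-V with def2-TZVPD.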